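Look at the two structures the way the forecaster did, with nothing else to hand. The forecaster thought at once of a cycloaddition in which two new sigma bonds close a ring in one go. Before we follow that thought, let us fix the names: partner A is `C=CC[N+:3](=[CH2:6])[O-:4]`, which bears N3, O4 and C6, and partner B is `C/[CH:5]=[CH:8]/[N+](=O)[O-]`, which bears C5 and C8. As drawn, C6 is an unsubstituted methylene end, N3 carries the allyl group, C5 carries the methyl group and C8 carries the nitro group. C6-C5 forms and O4-C8 forms, and the drawn product is a ring of five atoms.

What did the forecaster make of the two new bonds? The forecaster mistook C6 for the nucleophilic end toward the alkene of the other molecule; in a nitrone such as partner A, that end is the oxygen. It reasoned further that C8 should be steadied by the nitro group as charge shifts that way. On that footing the forecaster expected the carbon-carbon contact to be the tighter one at the saddle point, and it expected the oxygen-carbon contact to be long and only partly made.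

And the height of the climb? The forecaster assumed that the intrinsic electronic cost would be low. It reasoned that bringing two free molecules into one should add a penalty in translational and rotational freedom, and its guessed barrier was built from these two parts. On the place of the saddle point along the way, the forecaster argued that both new bonds should still be long and that the reaction should release energy; it concluded that the transition state would be early.

Now to the optimised saddle point itself. The reacting atoms form a ring of five atoms there, in the exo arrangement, and the structure has a single imaginary frequency of 458i cm-1. How close have the two carbon atoms come? The calculation places a C6-C5 distance of 2.00 Å at the transition state. On that carbon-carbon contact, the forecast of 2.15 Å for C6-C5 was 0.15 Å too long, which counts as a hit. What about the oxygen end? There the same structure shows an O4-C8 distance of 2.22 Å. The forecast of 2.45 Å for O4-C8 was 0.23 Å too long. For scale, the ring that results has a C6-C5 distance of 1.54 Å at the product end of the path and an O4-C8 distance of 1.37 Å.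

Lengths are one measure; you can also ask how much bonding is already there. A word on definitions: the bond orders are of Wiberg's kind, in the IAO basis and the charges are IAO charges, at B3LYP-D3(BJ)/def2-SVP. By that measure C6-C5 has made 49% of its change in bond order at the transition state, and O4-C8 has made 26% of its change in bond order. If you want one figure for the pair, on average the two forming bonds stand at 37% of their change in bond order. Where along the way does that put the saddle point? The blind forecast that the transition state would be early holds: the transition state is early.

What remains is the energy, and you need the convention for it: the level is ωB97M-V/def2-TZVP//B3LYP-D3(BJ)/def2-SVP in the gas phase and the energies are given in free energy (harmonic, 1 atm), unless something else is named; a barrier is counted from the separated molecules. Start with the bare electronic bookkeeping of the two bent molecules, where the 14.2 kcal/mol of electronic energy to distort partner A, the 12.1 kcal/mol of electronic energy to distort partner B and the electronic interaction energy of -23.5 kcal/mol between them add up to the barrier of 2.8 kcal/mol in electronic energy above the separated molecules at B3LYP-D3(BJ)/def2-SVP in the gas phase. How high is the climb once you count it in free energy? The computed value is a 24.3 kcal/mol barrier in free energy (harmonic, 1 atm) above the separated molecules at ωB97M-V/def2-TZVP//B3LYP-D3(BJ)/def2-SVP in the gas phase. Set against that number, the blind forecast of 22.0 kcal/mol for the barrier in free energy (harmonic, 1 atm) above the separated molecules at ωB97M-V/def2-TZVP//B3LYP-D3(BJ)/def2-SVP in the gas phase was 2.3 kcal/mol too low.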